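What does the step `CC[N:1]=[N+:8]=[N-:5].COC(=O)O[CH:9]=[C:2](C)C>>CC[N:1]1[N:8]=[N:5][C@H:9](OC(=O)OC)[C:2]1(C)C` cost, and what does its transition state look like? The forecaster was shown the structures, the bonds that change, the level and the medium but no number of the calculation. The step drawn here, read from left to right, is a 1,3-dipolar cycloaddition of an azide to an alkene. Partner A is `CC[N:1]=[N+:8]=[N-:5]`, which bears N1, N5 and N8, and partner B is `COC(=O)O[CH:9]=[C:2](C)C`, which bears C2 and C9.

The drawing gives the following. Partner A is a chain of three nitrogens, N1, N8 and N5, with the ethyl group on N1, a formal positive charge on N8 and a formal negative charge on N5. Partner B has a double bond between C2 and C9. C2 bears two methyl groups, and C9 bears one hydrogen and the oxygen of the methyl carbonate group. N1-C2 and N5-C9 form, which closes a ring of five atoms in the product `CC[N:1]1[N:8]=[N:5][C@H:9](OC(=O)OC)[C:2]1(C)C`. In that ring N1-N8 drops to a single bond, and C2-C9 drops to a single bond.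

The forecaster reasoned that the oxygen on C9 would push electron density onto C2 and that C2 would prefer to bond to the terminal nitrogen N5. It judged the drawn pairing of C2 with N1 to be the less natural one. The forecaster thought the ethyl group on N1 would approach C2 awkwardly, given its two methyl groups. The forecaster argued that the carbonate would be a weaker donor than a simple alkoxy group and would soften the mismatch. It concluded that the pairing would still raise the barrier. The forecaster expected the contact at N1-C2 to stay long. The forecaster expected N5-C9 to be the shorter contact, with a terminal nitrogen and a monosubstituted carbon at its ends. The forecaster pictured a central transition state with both forming bonds still stretched relative to their final lengths.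

Now to the calculation, which locates a transition state with a single imaginary frequency of 408i cm-1. Along the path the bonds change in one stage. For the energies, unless something else is named, barriers are counted from the separated molecules and given in electronic energy with zero-point energy, in the gas phase, at ωB97M-V/def2-TZVP//B3LYP-D3(BJ)/def2-SVP. The step as a whole comes to a reaction energy of -27.1 kcal/mol between the separate, relaxed molecules of the two sides, in electronic energy with zero-point energy at ωB97M-V/def2-TZVP//B3LYP-D3(BJ)/def2-SVP in the gas phase.

The barrier divides into what each partner spends on reaching its transition-state shape and what the two regain in their interaction. The 23.1 kcal/mol of electronic energy to distort partner A, the 10.3 kcal/mol of electronic energy to distort partner B and the electronic interaction energy of -17.5 kcal/mol between them add up to the barrier of 15.9 kcal/mol in electronic energy above the separated molecules at B3LYP-D3(BJ)/def2-SVP in the gas phase. The frontier orbitals of the partners offer two pairings. The gap from the HOMO of partner A to the LUMO of partner B at B3LYP-D3(BJ)/def2-SVP, 7.2 eV, is larger than the gap from the HOMO of partner B to the LUMO of partner A at B3LYP-D3(BJ)/def2-SVP, 5.6 eV. The medium is the next thing to ask about. Going from the gas phase to the SMD (solvation model based on density) continuum model of acetonitrile at B3LYP-D3(BJ)/def2-SVP, in electronic energy, moves the barrier, counted from the separated molecules, by 0.7 kcal/mol: the two values count as about the same.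

How high is the barrier itself? The barrier in electronic energy with zero-point energy above the separated molecules in the gas phase, always with the saddle point and the minima on both sides as optimised at B3LYP-D3(BJ)/def2-SVP, comes to 16.8 kcal/mol at B3LYP-D3(BJ)/def2-SVP, 24.8 kcal/mol at B3LYP/6-31G(d), 21.0 kcal/mol at PBE0-D3(BJ)/def2-TZVP, 25.5 kcal/mol at ωB97X-D/def2-TZVP and 23.0 kcal/mol at ωB97M-V/def2-TZVP. The blind forecast of 24.0 kcal/mol for the barrier in electronic energy with zero-point energy above the separated molecules at ωB97M-V/def2-TZVP//B3LYP-D3(BJ)/def2-SVP in the gas phase came out 1.0 kcal/mol too high, which counts as a hit.

Next comes the geometry of the two contacts. The optimised structure has N1-C2 at 2.18 Å at the transition state; the forecast of 2.35 Å for N1-C2 came out 0.17 Å too long. At the other end of the forming ring it has N5-C9 at 2.11 Å; the forecast of 2.05 Å for N5-C9 came out 0.06 Å too short, which counts as a hit. The path ends at the product with N1-C2 at 1.47 Å at the product end of the path and N5-C9 at 1.47 Å. The imaginary mode divides its motion between the two contacts. Of the stretching of the two forming bonds in the imaginary mode, N1-C2 makes up 39%.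

The last question is how far the bonding has come. By bond order is meant the Wiberg bond order in the IAO basis, by charge the IAO charge, at B3LYP-D3(BJ)/def2-SVP. The forming bonds show an N1-C2 bond order of 0.30 at the transition state and an N5-C9 bond order of 0.37. Inside the partners the calculation has an N1-N8 bond order of 1.43, a C2-C9 bond order of 1.46 and an N8-N5 bond order of 2.05. On the scale from reactants to product, N1-C2 stands at 32% of its change in bond order, and N5-C9 stands at 37% of its change in bond order. On average the two forming bonds stand at 35% of their change in bond order. The blind forecast that the transition state would be central does not hold: the saddle point is early.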